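`O=[C:1]1[CH2:7][CH:8]=[CH:3][CH2:6][O:2]1`

A methyl group on C8 in place of hydrogen is the single change between `O=C1CC=CCO1`, the hydrogen member, and `CC1=CCOC(=O)C1`, the methyl member. Both molecules are six-membered cyclic esters with one double bond in the ring, and both come apart into carbon dioxide and a conjugated diene, as in `O=[C:1]1[CH2:7][CH:8]=[CH:3][CH2:6][O:2]1>>O=[C:1]=[O:2].[CH2:7]=[CH:8][CH:3]=[CH2:6]`. Two bonds break in this step, C7-C1 and C6-O2. Around them the remaining bonds are rewritten: C7-C8 and C3-C6 rise to double bonds, C8-C3 drops to a single bond, and O2-C1 rises to a double bond. The new group stands on an atom that keeps all its neighbours. No bond to C8 forms or breaks, although C8 belongs to the double bond of the ring and is bonded directly to C7, the carbon that parts from C1. C6, the carbon that parts from O2, is reached from C8 through C3.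

Several questions open from this position. How high is the barrier with each group on C8? Does the breaking of C7-C1, the bond beside the methyl group, look different from one member to the other, and does the breaking of C6-O2? Where does each member end in energy once the two fragments have separated?

The barrier comes up at the start. What follows is electronic energy at ωB97M-V/def2-TZVP on geometries from B3LYP-D3(BJ)/def2-SVP in the gas phase wherever nothing else is named, with each barrier counted from the reactant at its lowest located minimum. With that convention, going from the hydrogen member to the methyl member lowers the barrier in electronic energy above the reactant at its lowest located minimum at ωB97M-V/def2-TZVP//B3LYP-D3(BJ)/def2-SVP in the gas phase by 1.9 kcal/mol, from 45.4 kcal/mol to 43.5 kcal/mol.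

Next come the transition states, one member at a time. Bond orders are Wiberg bond orders in the IAO basis and charges are IAO charges, at B3LYP-D3(BJ)/def2-SVP. The bond beside the group, C7-C1, is the one to ask about, with C6-O2 as its partner. For this pair of breaking bonds, at the transition state of the hydrogen member, C7-C1 is less advanced than C6-O2. In the other structure, with the methyl group on C8, at the transition state of the methyl member, C6-O2 is further along than C7-C1. The two structures can then be laid side by side, bond by bond and atom by atom, with C7, C6, O2 and C1 as the atoms to compare: the two members are about the same in the share of its change in bond order that C7-C1 has made, the share of its change in bond order that C6-O2 has made, the charge on C7, the charge on C6, the charge on O2 and the charge on C1, all at the transition state. Along the path, the transition state is central in both members.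

At the end of the step, with carbon dioxide and the diene apart, the reaction energy in electronic energy between the separate, relaxed molecules of the two sides at ωB97M-V/def2-TZVP//B3LYP-D3(BJ)/def2-SVP in the gas phase for the methyl member, 2.1 kcal/mol, is higher than that for the hydrogen member, 1.0 kcal/mol. The barrier comes back once more in a closing comparison: the barrier in electronic energy above the reactant at its lowest located minimum at B3LYP-D3(BJ)/def2-SVP in the gas phase for the hydrogen member, 40.3 kcal/mol, is higher than that for the methyl member, 38.8 kcal/mol.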